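Student: How close can one come to the barrier and to the look of the transition state here, with nothing but the drawn structures?

Let us begin with what the forecaster could see. It had the two reactants, `Cl[c:4]1[cH:1][cH:9][cH:8]o1` and `[CH2:7]=[C:5](Cl)C(=O)OC`, the product `COC(=O)[C@@:5]1(Cl)[CH2:7][C@@H:8]2[CH:9]=[CH:1][C@@:4]1(Cl)O2`, and the list of bonds that change. It was told the level of theory and the medium. It saw no energy, no length and no bond order from the calculation. For names, partner A is `Cl[c:4]1[cH:1][cH:9][cH:8]o1`, which bears C1, C4, C8 and C9, and partner B is `[CH2:7]=[C:5](Cl)C(=O)OC`, which bears C5 and C7.

The drawing itself says this. C4 carries a chlorine atom. C5 carries a chlorine atom and the ester group. C8 bears one hydrogen, and C7 is a methylene end. C4-C5 forms and C8-C7 forms, so a new ring closes across the ring of partner A.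

From these structures the forecaster reasoned that the two new bonds should be very unequal. It reasoned that joining the two fully substituted carbons would be costly. The forecaster argued that the chlorine on C4 would push the reactivity of partner A toward C8, and that partner B would be attacked most readily at C7. So C8-C7 was expected to be rather short at the saddle point, while C4-C5 was expected to be still wide open. On the energy, the forecaster thought that partner A would be a reluctant reactant, and that the chlorine on C4 would add to the cost. It reasoned that the groups on partner B would help without making the reaction easy. The cost of bringing two molecules into one was expected to come on top. With both bonds long, the forecaster concluded that the saddle point would lie early on the path.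

Now to the calculation, geometry before energy. In the optimised saddle point, where the reacting atoms form a ring of six, the end with the chlorine atoms shows C4-C5 at 2.56 Å at the transition state. For that distance, the forecast of 2.75 Å for C4-C5 came out 0.19 Å too long. At the methylene end the structure has C8-C7 at 1.87 Å. The forecast of 2.10 Å for C8-C7 came out 0.23 Å too long.

How far along are these bonds? A word on the measure is needed: the bond orders are of Wiberg's kind, in the IAO basis and the charges are IAO charges, at B3LYP-D3(BJ)/def2-SVP. By that measure, C4-C5 has covered 24% of the way to its product bond order at the transition state, and C8-C7 has covered 60% of the way to its product bond order. Averaged over both, the two forming bonds have made 42% of their change in bond order on average. As to where the saddle point lies on the path, the blind forecast that the transition state would be early does not hold: the saddle point is central.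

What remains is the height of the climb. The convention is this: unless something else is named, an energy here is a free energy (low modes after Grimme, 1 atm) at ωB97X-D/def2-SVP on geometries from B3LYP-D3(BJ)/def2-SVP in the gas phase, and a barrier is counted from the separated molecules. A look at the two molecules apart helps to see what is paid. Bending the ring costs 18.6 kcal/mol of electronic energy to distort partner A into its transition-state shape at B3LYP-D3(BJ)/def2-SVP in the gas phase. The alkene takes 13.7 kcal/mol of electronic energy to distort partner B into its transition-state shape at B3LYP-D3(BJ)/def2-SVP in the gas phase. Against this stands an electronic interaction energy of -19.9 kcal/mol between the two distorted partners at the transition state at B3LYP-D3(BJ)/def2-SVP in the gas phase. For the climb itself the calculation arrives at a barrier in free energy (low modes after Grimme, 1 atm) above the separated molecules at ωB97X-D/def2-SVP//B3LYP-D3(BJ)/def2-SVP in the gas phase that comes to 32.0 kcal/mol. Set against this number, the blind forecast of 30.0 kcal/mol for the barrier in free energy (low modes after Grimme, 1 atm) above the separated molecules at ωB97X-D/def2-SVP//B3LYP-D3(BJ)/def2-SVP in the gas phase came out 2.0 kcal/mol too low, which counts as a hit.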